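The forecaster thought at once of an alkyl group shifting from oxygen to nitrogen. I keep that as its reading and look at the drawing myself.

The reactant is `N[C+:8]([O:5][CH2:2]CO)[NH-:6]`. C8 is drawn with a positive charge. It is bonded to an amino group, to O5 and to N6, which is drawn with a negative charge. O5 is bonded to C2, a methylene carbon with a hydroxymethyl group behind it. The product is `N[C:8](=[O:5])[NH:6][CH2:2]CO`. There C2 is bonded to N6, and C8 and O5 are drawn with a double bond. So O5-C2 breaks. N6-C2 forms. C8-O5 rises to a double bond. The reacting atoms are C8, O5, C2 and N6, and they make a ring of four atoms at the saddle point. I commit to that.

Now the forecaster's line of thought. The forecaster pictured N6 approaching C2 from roughly the same side from which O5 departs. It reasoned that this would be a poor arrangement for a substitution at a saturated carbon. The forecaster judged that the hydroxyethyl chain would offer nothing of note to the migrating carbon. It thought the amino group on C8 could help N6 somewhat, but it thought that this help could not repair the four-membered arrangement. The barrier was therefore expected to stand above that of an ordinary backside substitution.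

On geometry, the forecaster reasoned that C2 would sit between O5 and N6 in a tight ring. Both partial bonds to C2 should then be stretched and close to equal, with the nitrogen contact guessed slightly the longer. The forecaster assumed that breaking and forming would be roughly balanced and that the energy released would be moderate. It concluded that the transition state would be central.

That is the forecast. Now I go to the saddle point, geometry before energy. In the reactant the calculation gives O5-C2 measuring 1.43 Å in the reactant as the data set optimised it. In the product it gives N6-C2 measuring 1.46 Å in the product as the data set optimised it. At the saddle point it gives lengths of 2.09 Å for O5-C2 and 2.23 Å for N6-C2 at the transition state. The stationary point carries a single imaginary frequency of 639i cm-1.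

How far has each bond come? I need a convention: charges are IAO charges and bond orders are Wiberg bond orders in the IAO basis, at B3LYP-D3(BJ)/def2-SVP on the data set's geometries. The calculation gives an O5-C2 bond order of 0.36 at the transition state and an N6-C2 bond order of 0.36. On the share of each: O5-C2 has made 61% of its change in bond order, and N6-C2 has made 36% of its change in bond order. At the transition state, O5-C2 is further along than N6-C2. By these shares, breaking and forming are less balanced than the forecaster assumed. On the average: the two forming and breaking bonds have made 49% of their change in bond order on average at the transition state. The two bonds from C8 come next, and the calculation gives a C8-O5 bond order of 1.28 and a C8-N6 bond order of 1.50. For the oxygen I set two charges side by side: O5 with a charge of -0.36 e in the reactant as the data set optimised it, and O5 with a charge of -0.54 e at the transition state.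

Now the energies. The convention: barriers are counted from the reactant as the data set optimised it; unless something else is named they are given in electronic energy, in the gas phase, at ωB97X-D3/def2-TZVP. The data set of Grambow, Pattanaik and Green gives the geometries and the energies at ωB97X-D3/def2-TZVP; ours, on these geometries, are the bond orders, the charges and any energy named at B3LYP-D3(BJ)/def2-SVP; for the saddle point the set checked that the motion of the imaginary mode fits the bonds that change, and it reports no path followed down from it. The data set lists this step in the opposite direction: the side told here as the reactant is the one that it lists as the product, and the barrier told here is counted from the data set's own energies of the saddle point and of that side.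

How high is it? The calculation gives a barrier of 53.8 kcal/mol in electronic energy at ωB97X-D3/def2-TZVP in the gas phase (above the reactant as the data set optimised it). With our own energies on the same geometries it gives a barrier of 49.7 kcal/mol in electronic energy at B3LYP-D3(BJ)/def2-SVP//ωB97X-D3/def2-TZVP in the gas phase (above the reactant as the data set optimised it). For the two sides the calculation gives a reaction energy in electronic energy at ωB97X-D3/def2-TZVP in the gas phase (between the two sides as the data set optimised them) that comes to -22.8 kcal/mol. For the way back it gives a reverse barrier of 76.5 kcal/mol in electronic energy at ωB97X-D3/def2-TZVP in the gas phase (above the product as the data set optimised it).

Now I go item by item. On the barrier: the blind forecast of 46.0 kcal/mol for the barrier in electronic energy at ωB97X-D3/def2-TZVP in the gas phase (above the reactant as the data set optimised it) was 7.8 kcal/mol too low. On the breaking bond: the blind forecast of 2.00 Å for O5-C2 at the transition state was 0.09 Å too short, which counts as a hit. On the forming bond: the forecast of 2.05 Å for N6-C2 was 0.18 Å too short. On the position of the saddle point: the blind forecast that the transition state would be central holds: this is a central transition state.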